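`C1OC[CH2:3][O:9]1`

What does this dioxolane lose when hydrogen leaves it as a molecule, and what barrier stands in front of that step?

Start from the drawing: C3 is a ring methylene carbon, it carries H3a and H3b, and its neighbours are the ring oxygen O9 and another methylene carbon: `C1OC[CH2:3][O:9]1>>C1OC[C-:3]=[O+:9]1.[H][H]`. This step is classed by the bonds that change in it: a hydrogen-hydrogen bond forms, two carbon-hydrogen bonds break and a carbon-oxygen single bond becomes a double bond; the other members are steps that start from one molecule, taken from two public data sets and computed anew, that share this pattern. The class takes in which changing bonds share an atom and leaves out all else in a structure; in size the members go up to 8 non-hydrogen atoms.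

The reactant is a saturated five-membered ring of three carbons and two oxygens, with the two oxygens joined through one methylene carbon. O9 is one of those oxygens and stands between C3 and that methylene carbon. Both reacting hydrogens sit on the one carbon, C3. C3-H3a breaks, C3-H3b breaks, and H3a-H3b forms in the same step, which gives the hydrogen molecule. C3-O9 rises to a double bond. At the saddle point three of the four named atoms form a ring, and the remaining labelled atom lies outside it. What is new in the ring product is that double bond: C3 is now bonded only to O9 and its methylene neighbour and carries a formal negative charge, while O9 carries a formal positive charge.

Measured from the minimum at the reactant end of the path, the two barriers share one level, B3LYP-D3(BJ)/def2-SVP in the gas phase, which also gave geometries and harmonic frequencies; in this class one molecule passes through the saddle point. No vibration is ever at rest; what all of them keep at absolute zero is the zero-point energy, and its change enters the barrier. A correction of -6.3 kcal/mol leads from this step's barrier of 83.9 kcal/mol in electronic energy to 77.6 kcal/mol with zero-point energy. 64 of this class's steps give a median correction of -6.6 kcal/mol; their middle four fifths span -7.0 kcal/mol to -6.3 kcal/mol; the step told here lies at the upper end of that range. Taking 6.6 kcal/mol off the electronic barrier of each of these steps gave the one with zero-point energy to within 0.4 kcal/mol in at least four cases in five: the margin to keep. On this step the rule predicts 77.3 kcal/mol, the calculation finds 77.6 kcal/mol, 0.3 kcal/mol away, inside the margin.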